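We start at the reactant end of the path, where each partner still has every bond as drawn, and we write the whole step on the board: `COC(=O)[C:7]#[N+:9][N-:6]C.CCN(C)[C:4]#[N:2]>>CCN(C)[c:4]1[n:6](C)[n:9][c:7](C(=O)OC)[n:2]1`. Let us read the left side. In the molecule with the ester group, C7 carries that group and a triple bond to N9; N9 carries the formal positive charge and a single bond to N6; N6 carries the formal negative charge and a methyl group. In the other molecule, C4 carries a triple bond to N2 and an amino nitrogen with an ethyl group and a methyl group.

The step drawn here, read from left to right, is a 1,3-dipolar cycloaddition of a nitrile imine to a cyano group.

Now the right side. We find a five-membered ring, and walking round it we meet C4, N6, N9, C7 and N2. The ester group stays on C7, the methyl group stays on N6, and the amino nitrogen stays on C4. Three ring atoms come from the molecule with the ester group and two from the other. Two bonds form: C7-N2 and N6-C4. Each joins one molecule to the other.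

Before we follow the path we fix our terms. The setting, unless another is named: electronic energy, B3LYP-D3(BJ)/def2-SVP, the gas phase, with a barrier measured from the complex of the two partners. By bond order is meant the Wiberg bond order in the IAO basis, by charge the IAO charge.

Our eye goes to C7 and N2, and to N6 and C4. 2% into the stretch of the path in which the bonds change, the electronic energy at B3LYP-D3(BJ)/def2-SVP in the gas phase stands at 11.1 kcal/mol above the complex of the two partners; C7-N2 is 2.27 Å long (bond order 0.12), N6-C4 is 3.06 Å long (0.02).

Where does the transition state lie? 14% of the stretch of the path in which the bonds change lies before the transition state. The climb to it comes out as a 13.1 kcal/mol barrier above the complex of the two partners, in electronic energy at B3LYP-D3(BJ)/def2-SVP in the gas phase. Beside that stands a 15.5 kcal/mol barrier above the complex of the two partners, in electronic energy at ωB97M-V/def2-TZVP//B3LYP-D3(BJ)/def2-SVP in the gas phase.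

How far have the two forming bonds come at that point? Early or late is judged here by the bond orders: on average the two forming bonds have come 15% of their way at the transition state (early under 40%, late over 60%), which makes it early; the place on the way, in per cent of the stretch, is a second measure.

Do C7-N2 and N6-C4 change together or one after the other? Along the path N6-C4 lags behind C7-N2. C7-N2 is half changed at 24% of the stretch of the path in which the bonds change, and N6-C4 is half changed at 77% of that stretch. The path runs in two stages through a single transition state, with no minimum between them.

We look once more at C7-N2 and N6-C4, the two bonds of the new ring. 99% into the stretch of the path in which the bonds change, the electronic energy at B3LYP-D3(BJ)/def2-SVP in the gas phase stands at 53.5 kcal/mol below the complex of the two partners; C7-N2 is 1.36 Å long (bond order 1.26), N6-C4 is 1.50 Å long (1.10). At 99% of that stretch the path is not yet at its end: the energy there lies 20.4 kcal/mol above the minimum at the product end of the path. The calculation gives a reaction energy of -73.9 kcal/mol between the minima at the two ends of the path, in electronic energy at B3LYP-D3(BJ)/def2-SVP in the gas phase.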